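Look first at what sits on the reacting atoms. One partner is `c1ccc([N-:5][N+:9]#[CH:3])cc1`: N5 carries a phenyl group and is joined to N9, and C3 at the far end carries one hydrogen and nothing else. The other partner is `O=C(C(F)(F)F)[CH:2]=[CH2:1]`: C2 carries a ketone carbonyl with a trifluoromethyl group on it, and C1 is a bare methylene end. So each partner offers two ends, and the ends can be paired in two ways.

In the path called substituted carbon at nitrogen, `c1ccc([N-:5][N+:9]#[CH:3])cc1.O=C(C(F)(F)F)[CH:2]=[CH2:1]>>O=C(C(F)(F)F)[C@@H:2]1[N:5](c2ccccc2)[N:9]=[CH:3][CH2:1]1`, C3-C1 and N5-C2 form, and the carbon with the ketone ends up bonded to N5 in the five-membered ring of `O=C([C@H]1CC=NN1c1ccccc1)C(F)(F)F`. In the path called substituted carbon at carbon, `c1ccc([N-:5][N+:9]#[CH:3])cc1.O=C(C(F)(F)F)[CH:2]=[CH2:1]>>O=C(C(F)(F)F)[C@@H:2]1[CH:3]=[N:9][N:5](c2ccccc2)[CH2:1]1`, C3-C2 and N5-C1 form, and the same carbon ends up bonded to C3 in the five-membered ring of `O=C([C@@H:2]1[CH:3]=[N:9][N:5](c2ccccc2)[CH2:1]1)C(F)(F)F`. Both ways, C1-C2 drops to a single bond. Both ways, the triple bond drawn between C3 and N9 becomes a double bond. The phenyl group stays on N5 and the ketone stays on C2 throughout.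

Which pairing should have the edge? The forecaster reasoned that the carbonyl and trifluoromethyl groups would pull density out of the double bond. The forecaster reasoned that this pull would leave the greatest empty-orbital weight on C1 at the end away from the ketone. It expected the filled density of the other partner to be concentrated on C3, and it thought that N5 would share its density with the phenyl ring. The forecaster argued that C3 should therefore go to C1 and N5 to C2. The forecaster expected that the substituted carbon at nitrogen path would have the lower barrier. The forecaster reasoned that the other pairing would put C3 on a carbon with less empty-orbital weight, and it judged that this mismatch would decide the matter. The forecaster guessed a size for the gap between the two barriers as well.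

Here the level is ωB97M-V/def2-TZVP//B3LYP-D3(BJ)/def2-SVP in the gas phase, energies are told in electronic energy and a barrier is measured from the separated molecules, save where something else is named. Now the two barriers: the blind forecast that the substituted carbon at nitrogen path would have the lower barrier holds: the barrier in electronic energy above the separated molecules at ωB97M-V/def2-TZVP//B3LYP-D3(BJ)/def2-SVP in the gas phase on the substituted carbon at carbon path, 1.3 kcal/mol, is higher than that on the substituted carbon at nitrogen path, -0.8 kcal/mol. Set side by side, the barrier in electronic energy above the separated molecules at ωB97M-V/def2-TZVP//B3LYP-D3(BJ)/def2-SVP in the gas phase of the substituted carbon at carbon path lies 2.1 kcal/mol above that of the substituted carbon at nitrogen path. The substituted carbon at nitrogen path is favoured over the substituted carbon at carbon path, of the paths computed. On the size of that gap, the blind forecast of 3.0 kcal/mol for the gap by which the substituted carbon at nitrogen path would lie below the other, both barriers taken in electronic energy above the separated molecules at ωB97M-V/def2-TZVP//B3LYP-D3(BJ)/def2-SVP in the gas phase, came out 0.9 kcal/mol too large, which counts as a hit.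

Back to the structures of the saddle points. At both transition states the reacting atoms form a ring of five atoms, and both are s-trans at the carbonyl group on C2. One saddle point shows lengths of 2.31 Å for C3-C1 and 2.68 Å for N5-C2 at the transition state of the substituted carbon at nitrogen path, and the other has lengths of 2.37 Å for C3-C2 and 2.27 Å for N5-C1 at the transition state of the substituted carbon at carbon path.

The bond orders are of Wiberg's kind, in the IAO basis, at B3LYP-D3(BJ)/def2-SVP. On that measure, the mean share of their change in bond order that the two forming bonds have made at the transition state of the substituted carbon at nitrogen path, 16%, is smaller than that at the transition state of the substituted carbon at carbon path, 23%. Placed along the way from reactants to products, the transition state is early in both paths. The synchronicity at the transition state of the substituted carbon at carbon path, 0.91, is larger than that at the transition state of the substituted carbon at nitrogen path, 0.58. In the pairing that bonds C3 to C2, at the transition state of the substituted carbon at carbon path, N5-C1 and C3-C2 are about equally far along.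

For the two ring products, the reaction energy in electronic energy between the separate, relaxed molecules of the two sides at ωB97M-V/def2-TZVP//B3LYP-D3(BJ)/def2-SVP in the gas phase on the substituted carbon at nitrogen path, -65.3 kcal/mol, is lower than that on the substituted carbon at carbon path, -64.2 kcal/mol. One last pair of barriers belongs here: the barrier in electronic energy above the separated molecules at B3LYP-D3(BJ)/def2-SVP in the gas phase on the substituted carbon at nitrogen path, -6.2 kcal/mol, is lower than that on the substituted carbon at carbon path, -2.7 kcal/mol.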